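In `Cl[C:7]#[N+:8][N-:1]c1ccccc1.N#CC[N:3]=[CH2:4]>>N#CC[N:3]1[C:7](Cl)=[N:8][N:1](c2ccccc2)[CH2:4]1`, the bonds to be made are C7-N3 and N1-C4. As drawn, from left to right, this step is a 1,3-dipolar cycloaddition of a nitrile imine to an imine.

Take the two partners one at a time, the way you would when planning the reaction. The nitrile imine, `Cl[C:7]#[N+:8][N-:1]c1ccccc1`, has three atoms to watch: C7, N8 and N1. C7 carries a chlorine atom and is drawn with a triple bond to N8. N8 bears the formal plus charge and N1 bears the formal minus charge. N1 also carries a phenyl group, and that group stays on N1 through the step. Neither end of this three-atom chain has a hydrogen on it.

The imine, `N#CC[N:3]=[CH2:4]`, has its double bond between N3 and C4. C4 is a plain methylene end, with two hydrogens and no other substituent. N3 carries a cyanomethyl group: a methylene attached to N3, with the cyano group at the end of that arm. The cyano group is a bystander on the drawing, and it comes through into the product unchanged.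

Now pair the ends up. The chlorine-bearing carbon C7 meets N3, and C7-N3 forms as a new bond. The phenyl-bearing nitrogen N1 meets the methylene end C4, and N1-C4 forms as a new bond. N3-C4 drops to a single bond. C7-N8 is drawn as a triple bond in the nitrile imine and as a double bond in the product. Nothing is drawn as breaking: the chlorine atom stays on C7, and every atom of both partners ends up in one molecule. The formal charges on N8 and N1 are gone from the drawn product.

That product is `N#CC[N:3]1[C:7](Cl)=[N:8][N:1](c2ccccc2)[CH2:4]1`, a five-membered ring of three nitrogen atoms and two carbon atoms. Walking round it, you pass N3 with its cyanomethyl group, C7 with its chlorine atom, N8 with no substituent, N1 with its phenyl group, and C4 as a ring methylene, then you are back at N3. At the saddle point the reacting atoms C7, N8, N1, C4 and N3 form a ring of five atoms.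

Counted from the complex of the two partners, the energies are electronic, at B3LYP-D3(BJ)/def2-SVP in the gas phase; how far a bond has come is measured by the share made of its change in Wiberg bond order from end to end of the path. The step has a barrier of 6.3 kcal/mol and a reaction energy of -57.3 kcal/mol. The saddle point in numbers: C7-N3 2.20 Å (bond order 0.23) and N1-C4 2.43 Å (bond order 0.18). There the two forming bonds have come 19% of their way on the mean; in its class, 39 steps computed alike, the median is 21% and eight of ten lie between 19% and 24%: this step lies at the lower edge of that span, within a point of its end. These steps split at their median reaction energy, -52.4 kcal/mol: the more downhill half has its saddle points at a median of 20%, the other half at 22%: 2 points apart, the more downhill half the less far along, but step by step the tie is weak (a correlation of +0.39 between reaction energy and progress; under +0.50): in this class the two halves do not part clearly; this step is of the more downhill half. From class to class: of the 154 classes computed alike, the third whose median reaction energies are the most downhill (-108.0 kcal/mol to -35.0 kcal/mol) has its classes' saddle points at a median of 26%, the middle third 39%, the third at the uphill end (-10.0 kcal/mol to +38.3 kcal/mol) 51%; this step's class, at -52.4 kcal/mol, is of the first third; for related steps textbooks know this direction, the more downhill the earlier the saddle point, as the Hammond postulate. Within 3 points of the median of this step's class: there lie eight of ten or more of its steps, and so much a next step of the class has to allow for.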